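`N#Cc1cccc(/[C:7](=[CH:8]/[CH:1]=[CH2:4])[CH:5]=[CH2:3])c1>>N#Cc1cccc([C:7]2=[CH:5][CH2:3][CH2:4][CH:1]=[CH:8]2)c1`

`CCC(=O)/[C:7](=[CH:8]/[CH:1]=[CH2:4])[CH:5]=[CH2:3]>>CCC(=O)[C:7]1=[CH:5][CH2:3][CH2:4][CH:1]=[CH:8]1`

One class holds both reactions shown: taken from left to right as drawn, either one is a 6 pi electrocyclic ring closure.

The two structures differ in a single group on C7: the 3-cyanophenyl member carries a 3-cyanophenyl group there, and the propanoyl member carries a propanoyl group. On the left-hand side of each reaction stands an open chain of six carbons, in the sequence C4, C1, C8, C7, C5, C3, with three double bonds. On the right-hand side of each stands a six-membered carbon ring with two double bonds. The new bond is C4-C3, which forms between the two ends of the chain. C1-C8 rises to a double bond, and so does C7-C5. C4-C1, C8-C7 and C5-C3 drop to single bonds. On both sides the changed group stands on C7, an atom whose bonds change: C7 holds its double bond to C8 on the left-hand side and to C5 on the right-hand side. C7 is no end of the new bond: C5 stands between it and C3, and C8 and C1 stand between it and C4. The 3-cyanophenyl group is attached through a ring carbon, with the cyano group meta to that carbon. The propanoyl group is attached through its carbonyl carbon.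

The reaction energies compared are electronic ones, from the single level B3LYP-D3(BJ)/def2-SVP; for both members the reaction energy is taken between the reactant and the product, each at its lowest located minimum, right-hand side less left-hand side; structures are not part of the comparison: reactants and products are the gas-phase ones in both media; lower means more negative or less positive, and a lower member is named only where the two differ by more than 1.0 kcal/mol. For the reaction energy in the gas phase the calculation returns -18.8 kcal/mol for the 3-cyanophenyl member and -21.5 kcal/mol for the propanoyl member; the difference comes to 2.7 kcal/mol, and the lower value belongs to the propanoyl member. Taken in a conductor-like polarizable continuum model of toluene, the reaction energy is -18.5 kcal/mol in the 3-cyanophenyl member's case and -21.2 kcal/mol in the propanoyl member's, so that the propanoyl member lies 2.7 kcal/mol lower. On paper, the propanoyl member's reaction forwards and the 3-cyanophenyl member's backwards add up to an exchange, whose energy is the propanoyl member's reaction energy less the 3-cyanophenyl member's. The shifts from the gas phase to the conductor-like model of toluene are +0.3 kcal/mol (the 3-cyanophenyl member) and +0.3 kcal/mol (the propanoyl member): the difference stays at -2.7 kcal/mol, the same to the tenth. Within the class (108 counted pairs from 88 reactions), by size, reaction energies shift by 0.2 kcal/mol in the median and differences change by 0.1 kcal/mol; eight in ten differences change by no more than 0.3 kcal/mol; of 81 pairs with a lower member in the gas phase, that member is still the lower in the conductor-like model of toluene in 77, the other one in none, and the call is too close in 4; this pair was itself counted. If a further pair from the class is to be judged, carry the difference in the gas phase over unchanged; eight times out of ten the difference in the conductor-like model of toluene lies within 0.3 kcal/mol of that; in 77 of the 81 ranked pairs the lower member stays the same; single reaction energies are shifted at least twice as much, 0.2 kcal/mol against 0.1 kcal/mol in the median; whether the continuum model is right in itself, these counts do not say. The rule holds exactly here: the difference is the same to the tenth at both settings; in the gas phase as in the conductor-like model of toluene, the lower reaction energy belongs to the propanoyl member.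

How often such an estimate holds was counted on some computed cases of the class; for further cases it may hold less often.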